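`Clc1ccccc1[S@:4](=[O:3])[S:8][CH2:1]c1ccccc1`

An ortho-chlorophenyl ring sits on S4 and a phenyl ring on C1 in the reaction `Clc1ccccc1[S@:4](=[O:3])[S:8][CH2:1]c1ccccc1>>Clc1ccccc1[S:4][OH:3].c1ccc([CH:1]=[S:8])cc1`. As drawn, from left to right, this step is a syn elimination of a thiosulfinate over five centres, giving a thiocarbonyl compound and a sulfenic acid. The reactant `[O:3]=[S@:4]([S:8][CH2:1]c1ccccc1)c1ccccc1Cl` has S4 as a stereocentre as drawn, bearing the aryl ring, the doubly bonded oxygen O3 and the divalent sulfur S8. S8 links S4 to C1, a methylene carbon whose two hydrogens include H1. The chlorine stands on the ring carbon next to the one bonded to S4, and the phenyl ring on C1 carries no further group. Along the chain O3, S4, S8, C1, H1, four bonds separate the oxygen from the hydrogen it takes up. Two bonds break, C1-H1 and S8-S4, and one forms, H1-O3. At the saddle point the reacting atoms form a ring of five atoms. One fragment is `[OH:3][S:4]c1ccccc1Cl`: S4-O3 drops to a single bond, and S4, no longer a stereocentre, now bears the aryl ring and a hydroxyl group. The other fragment is `[S:8]=[CH:1]c1ccccc1`: C1-S8 rises to a double bond, and C1 now bears the phenyl ring and one hydrogen. Geometries from B3LYP-D3(BJ)/def2-SVP; on them electronic energies in the gas phase, barriers from the reactant at its lowest located minimum. +11.0 kcal/mol: by so much this step's barrier moves from B3LYP-D3(BJ)/def2-SVP, 13.7 kcal/mol, to ωB97M-V/def2-TZVP, 24.7 kcal/mol. Over 96 steps of the class, computed alike, that change has a median of +10.6 kcal/mol; its middle eight tenths run from +9.5 kcal/mol to +11.8 kcal/mol: this step lies inside that span. Take what B3LYP-D3(BJ)/def2-SVP gives for the barrier of a next step computed alike, add the class's median, and the result estimates the ωB97M-V/def2-TZVP barrier within an allowance of 1.2 kcal/mol: in eight of ten cases or more a counted step stayed within the allowance. Taken as it is, this step's barrier at B3LYP-D3(BJ)/def2-SVP misses the one at ωB97M-V/def2-TZVP by 11.0 kcal/mol; the median puts the sum at 24.3 kcal/mol, a distance of 0.4 kcal/mol: within the allowance. This step does not belong to the 96 steps counted.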